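The cyano member is drawn as `CC[C:8](CC#N)([CH2:6]C)[S@:3](C)=[O:9]>>CC/[C:8](CC#N)=[CH:6]\C.C[S:3][OH:9]`, and the formyl member as `CC[C:8](CC=O)([CH2:6]C)[S@@:3](C)=[O:9]>>CC/[C:8](CC=O)=[CH:6]\C.C[S:3][OH:9]`.

The two reactions drawn here belong to one class: read from left to right, each is a sulfoxide syn elimination.

In the cyano member and the formyl member alike, the reacting part of the molecule is the same. Each reactant is a sulfoxide whose sulfur, S3, carries a methyl group and the oxygen O9 and is bonded to the quaternary carbon C8. Besides S3, C8 bears two ethyl groups and a substituted methylene group; C6 is the methylene carbon of one ethyl group, and H6 is one of its hydrogens. In both reactions H6-O9 forms, H6-C6 and C8-S3 break, S3-O9 drops to a single bond, and C6-C8 rises to a double bond. The one group that is changed stands on the substituted methylene: a cyano group in the cyano member, a formyl group in the formyl member. It sits further off from the reacting atoms, with that methylene between it and C8. The sulfur centre is drawn with opposite handedness in the two members. Each reaction gives an alkene that keeps the other ethyl group and the substituted methylene on C8 and a methyl group on C6. The second product, common to both, is methanesulfenic acid, in which S3 holds the methyl group and O9, and O9 holds the former H6.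

The level and the medium stay the same throughout: B3LYP-D3(BJ)/def2-SVP, in the gas phase; the two barriers have the same kind of zero: the reactant at its lowest located minimum; each structure is optimised at B3LYP-D3(BJ)/def2-SVP, and the harmonic frequencies are computed on it at the same level; gaps of 1.0 kcal/mol or less are left uncalled; the zero-point-corrected energy is the electronic energy plus the zero-point energy of the harmonic vibrations.

The cyano member comes to a barrier of 22.0 kcal/mol in electronic energy, the formyl member to one of 20.9 kcal/mol, a gap of 1.1 kcal/mol with the formyl member as the lower.

In the zero-point-corrected energy one finds a barrier of 18.0 kcal/mol for the cyano member and of 17.0 kcal/mol for the formyl member, a gap of 1.0 kcal/mol: too close to call.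

Between electronic energy and the zero-point-corrected energy the two barriers move by -4.0 kcal/mol (the cyano member) and -3.9 kcal/mol (the formyl member); the formyl member's barrier less the cyano member's makes a gap of -1.1 kcal/mol before the change and of -1.0 kcal/mol after, a move of 0.1 kcal/mol.

Over 71 counted pairs, made of 85 reactions of this class, 4.0 kcal/mol is the median size of a barrier's move and 0.1 kcal/mol that of a gap's; eight of ten gaps move by 0.3 kcal/mol or less; where the gap is called in electronic energy, in 41 pairs, the order holds in the zero-point-corrected energy in 37, turns in none and is too close to call in 4; this pair is among those counted.

With a further pair of the class in view, the estimate of the gap in the zero-point-corrected energy is the gap in electronic energy, to within 0.3 kcal/mol in eight cases of ten; against a gap's 0.1 kcal/mol, a barrier's own median move is 4.0 kcal/mol: twice as much or more; these numbers are on the change of the kind of energy alone, not on how true the harmonic treatment is.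

Here the gap moves by 0.1 kcal/mol, which is within the allowance of 0.3 kcal/mol; the pair's order, called in electronic energy, comes too close to call in the zero-point-corrected energy.

How often such an estimate holds was counted on some computed cases of the class; for further cases it may hold less often.

Outside that comparison, on the same geometries, the more reliable ωB97M-V/def2-TZVP gives electronic barriers of 34.1 kcal/mol for the cyano member and 33.1 kcal/mol for the formyl member.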